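`O=c1c2c(C#N)[n:7][n:4]([c:6]2[n:8]c([nH]1)C)-[c:9]1[c:3](cc(c[c:2]1[Cl:5])Cl)[Cl:1]`

Look first at the groups on either side of the N4-C9 bond in `O=c1c2c(C#N)[n:7][n:4]([c:6]2[n:8]c([nH]1)C)-[c:9]1[c:3](cc(c[c:2]1[Cl:5])Cl)[Cl:1]`. Next to the axis, C6 belongs to a fused ring, N7 is bare, C2 bears a chlorine and C3 bears a chlorine. N4 sits in the five-membered pyrazole ring, which is fused to a six-membered lactam ring carrying a methyl group, and C9 belongs to a benzene ring with another chlorine opposite the bond. A nitrile hangs on the ring carbon bonded to N7. That N4-C9 single bond is the moving part. The motion is a biaryl-type turn through the plane. Going through the plane brings C6 past C3 and N7 past C2. The neural network potential OrbMol v2 supplied both energies and geometries.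

The forecaster reasoned from the drawing alone. Chlorine on both C2 and C3 meant that neither side of the aryl ring could lie flat without a clash, with one chlorine pointing at the lone pair of N7 and the other at C6 and the ring nitrogen N8 just beyond it. With no hydrogen on either flank, the forecaster read these contacts as lone-pair repulsions rather than hard contact with a substituent, and counted on the five-membered ring splaying its neighbours outward for some relief. The nitrile, the para chlorine and the lactam part were treated as bystanders, the nitrile only draining some density from N7. The start was pictured as almost perpendicular, tipped a little off square by the unequal flanks, as conjugation could not compete with the ortho chlorines. The barrier was placed at the passage through the plane, with both chlorines eclipsing at once and the rings bending and opening the angles at C9 and N4 to ease it. The forecaster judged the cost to lie above that of a simple aryl pyrazole and below that of a biaryl with every ortho position filled.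

The potential approximates ωB97M-V/def2-TZVPD. The angle between the two ring planes is about 85° in the starting form, 5° at the top of the barrier and about 85° in the final form. For the twist at the start the forecast was 82°, about 3° too narrow. At the top of the barrier the dihedral angle C6-N4-C9-C2 comes to -177°. N4-C9 passes from 1.42 Å through 1.45 Å at the top of the barrier to 1.42 Å. At the top of the barrier the angle N7-N4-C9 comes to 114°; it is 121° in the starting form and 121° in the final form. Where C6 passes C3, the nearest approach is N8···Cl1 at 2.79 Å. At the top of the barrier, where N7 meets C2, N7···Cl5 is down to 2.71 Å. Gas-phase electronic energy is meant, counted from the starting form. The turn needs a 30.0 kcal/mol barrier. The path began from a single starting conformer. The forecast of 15.0 kcal/mol for the barrier proved 15.0 kcal/mol too low. The end minus the start is 0.0 kcal/mol, too little to call one the lower. One ring is symmetric about the axis in the drawing, so a turn in the opposite sense brings equivalent atoms together; it was not computed.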